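`COC(=O)[C:3]1=[C:1](CC#N)[C@@H:5]2CC[C@H:7]1[C:4]2=[O:6]`

Two bonds have to break, C5-C4 and C7-C4, and both belong to the carbonyl carbon C4. The step as drawn: `COC(=O)[C:3]1=[C:1](CC#N)[C@@H:5]2CC[C@H:7]1[C:4]2=[O:6]>>COC(=O)[C:3]1=[CH:7]CC[CH:5]=[C:1]1CC#N.[C-:4]#[O+:6]`. The step drawn here, read from left to right, is a cheletropic loss of carbon monoxide from a cyclic ketone to a diene.

Reading the left side, with labels: `COC(=O)[C:3]1=[C:1](CC#N)[C@@H:5]2CC[C@H:7]1[C:4]2=[O:6]`. C4 carries O6 as a ketone and bridges C5 and C7. C5 is bonded to C1, and C7 is bonded to C3. C1 and C3 share the double bond; C1 bears the cyanomethyl group and C3 bears the ester group. Two methylene carbons close the other link between C5 and C7. C5 and C7 each hold one hydrogen on both sides of the arrow. The cyano group and the ester group stay as they are on the right side, and the ester carbonyl is a separate group that takes no part in the drawn change.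

C1-C3 drops to a single bond. C5-C1 rises to a double bond, and so does C3-C7. C5 and C7 lose C4 as a neighbour, and each ends with a double-bond partner: C5 with C1, C7 with C3. C4-O6, double in the ketone, is triple in `[C-:4]#[O+:6]`, which carries formal charges on C4 and O6. The ring left in the diene `COC(=O)C1=CCCC=C1CC#N` is six-membered. One molecule goes in and two come out. All of this is read off the drawing; what it leaves open is how high the step climbs and where on the way its saddle lies.

Now the path. Unless the sentence names something else, read every energy as electronic energy at B3LYP-D3(BJ)/def2-SVP in the gas phase and every barrier as measured from the minimum at the reactant end of the path. Bond orders are Wiberg bond orders in the IAO basis. The atoms to watch along it are C4, C5 and C7. At 3% of the stretch of the path in which the bonds change, the electronic energy at B3LYP-D3(BJ)/def2-SVP in the gas phase is 10.4 kcal/mol above the minimum at the reactant end of the path, with C5-C4 at 1.67 Å (bond order 0.81), C7-C4 at 1.57 Å (0.88).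

Where does the transition state lie? 52% of the stretch of the path in which the bonds change lies before the transition state. How high does the path stand there? The calculation finds a barrier that comes to 34.4 kcal/mol above the minimum at the reactant end of the path, in electronic energy at B3LYP-D3(BJ)/def2-SVP in the gas phase. Alongside it stands a barrier that comes to 37.6 kcal/mol above the minimum at the reactant end of the path, in electronic energy at ωB97M-V/def2-TZVP//B3LYP-D3(BJ)/def2-SVP in the gas phase. How far have the bond changes come at that point? Judged by how far the bond changes have come at the transition state, 58% on average (under 40% early, over 60% late), the transition state is central; the per cent of the stretch says where it lies on the way, which is another measure. The path runs in one stage.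

Then C5-C4 and C7-C4 once more: at 73% of the stretch of the path in which the bonds change, the electronic energy at B3LYP-D3(BJ)/def2-SVP in the gas phase is 28.9 kcal/mol above the minimum at the reactant end of the path, with C5-C4 at 2.43 Å (bond order 0.13), C7-C4 at 2.28 Å (0.18). At 73% of that stretch the path is not yet at its end: the energy there lies 20.4 kcal/mol above the minimum at the product end of the path. The step has an 8.5 kcal/mol reaction energy between the minima at the two ends of the path, in electronic energy at B3LYP-D3(BJ)/def2-SVP in the gas phase.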